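What changes between the two sides of this step, atom by atom?

Start with what sits on the reacting atoms in `C[C:7]#[N+:8][N-:5]/[C:1](C)=[N:6]/c1cc(F)cc(F)c1>>C[c:7]1[n:8][n:5][c:1](C)[n:6]1-c1cc(F)cc(F)c1`: a methyl group on C7, another methyl group on C1, and on N6 a difluorophenyl group whose two fluorine atoms stand meta to N6.

The step drawn here, read from left to right, is a ring closure of an N-imidoyl nitrile imine to a 4H-1,2,4-triazole.

On the left stands one open-chain molecule. Its nitrile imine part runs from C7 through N8 to N5, with a triple bond drawn between C7 and N8, a formal positive charge on N8 and a formal negative charge on N5. The imidoyl part is attached at N5 and consists of C1 joined to N6 by a double bond.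

On the right stands one molecule with no formal charges, built around a five-membered ring of three nitrogen atoms and two carbon atoms.

The one new bond is C7-N6, and it closes that ring. No bond between two atoms is lost outright. The drawing redistributes the bonds around the new one: N5-C1 rises to a double bond, C1-N6 drops to a single bond, and C7-N8, triple on the left, is drawn double on the right. The formal charges on N8 and N5 are gone from the right-hand drawing.

The level is B3LYP-D3(BJ)/def2-SVP in the gas phase, for geometries and harmonic frequencies too; in this class one molecule becomes another; both reaction energies are taken between the reactant and the product, each at its lowest located minimum, the reactant side's energy being taken off the product side's; free energies are for ideal gases at 298.15 K, each species at 1 atm.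

A correction of +4.8 kcal/mol leads from this step's reaction energy of -49.0 kcal/mol in electronic energy to -44.2 kcal/mol in free energy.

Of this correction +1.3 kcal/mol is zero-point energy and thermal enthalpy and +3.5 kcal/mol the entropy term.

For the 14,077 computed steps of whatever class in which one molecule becomes another, the largest with 26 non-hydrogen atoms, the middle one of the corrections is 0.0 kcal/mol; four in five stay between -1.7 kcal/mol and +2.8 kcal/mol; a step of an unknown class can go by its electronic reaction energy alone, give or take 2.8 kcal/mol.

In this one class 33 steps are counted: median correction +4.6 kcal/mol, four fifths of them between +4.1 kcal/mol and +6.1 kcal/mol; this step lies inside that range.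

On a further step of the class the estimate of the reaction energy in free energy is its electronic reaction energy plus 4.6 kcal/mol, give or take 1.5 kcal/mol (how far that range reaches from its median); such a margin covers the correction alone and says nothing of how accurate either reaction energy is.

On this step the coarser rule adds nothing: -49.0 kcal/mol against -44.2 kcal/mol computed, 4.8 kcal/mol apart, outside the coarser rule's margin of 2.8 kcal/mol.

With the class's median instead, -49.0 kcal/mol plus 4.6 kcal/mol makes -44.4 kcal/mol, 0.2 kcal/mol away from the computed -44.2 kcal/mol, inside the class's margin of 1.5 kcal/mol; the nearer estimate is the class's.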